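What can be read off the drawing before any number is asked for? The reactant `C[C:6]#[C:3][CH2:9][CH2:1][OH:7]` is a chain with a methyl group on C6, an alkyne between C6 and C3, two methylene groups at C9 and C1, and a hydroxyl group made of O7 and H7 at the far end. The products are `C[CH:6]=[C:3]=[CH2:9]` and `[O:7]=[CH2:1]`. C6-H7 forms. O7-H7 breaks, and C9-C1 breaks. C1-O7 rises to a double bond, C3-C9 rises to a double bond, and the triple bond of the alkyne becomes a double bond in the product. The reacting atoms H7, O7, C1, C9, C3 and C6 make up a ring of six.

What would one expect from this alone? The forecaster reasoned that the molecule holds no good leaving group and no strong donor, so the hydrogen transfer and the carbon-carbon scission should take place in one pass with no intermediate. The forecaster thought that splitting an unactivated carbon-carbon single bond would be costly, but was mistaken in taking C9-C1 as unactivated, since that bond is propargylic. It reasoned that a linear alkyne carbon should be a poor place to receive a hydrogen, with the methyl group expected to help only slightly. On the sequence, the forecaster mistook the polar bond from oxygen to hydrogen, which is stronger and stiffer than C9-C1, for the softest member of the ring, and so argued that the hydrogen would move to carbon ahead of the scission. The forecaster held that the transition state should sit about midway, since every bond of the ring would be partly made or partly broken there.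

A sceptic needs conventions before numbers. For the energies, energies are given in electronic energy at B3LYP-D3(BJ)/def2-SVP in the gas phase, unless something else is named, and a barrier is counted from the minimum at the reactant end of the path. For the bonds, the bond orders are of Wiberg's kind, in the IAO basis and the charges are IAO charges.

Where do the three bonds stand just past the top of the path? The calculation gives this much: at 50% of the stretch of the path in which the bonds change the electronic energy at B3LYP-D3(BJ)/def2-SVP in the gas phase is 39.8 kcal/mol above the minimum at the reactant end of the path, with C6-H7 at 1.17 Å (bond order 0.63), O7-H7 at 1.47 Å (0.21), C9-C1 at 2.14 Å (0.32). How does the path run as a whole? On that, the blind forecast that the path would run in one stage holds: the path runs in one stage.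

How high is the top itself? The calculation gives a barrier of 41.4 kcal/mol in electronic energy above the minimum at the reactant end of the path at B3LYP-D3(BJ)/def2-SVP in the gas phase. Energies on the same geometries with the other functional give a barrier of 48.4 kcal/mol in electronic energy above the minimum at the reactant end of the path at ωB97M-V/def2-TZVP//B3LYP-D3(BJ)/def2-SVP in the gas phase. Against the path's own value, the blind forecast of 47.0 kcal/mol for the barrier in electronic energy above the minimum at the reactant end of the path at B3LYP-D3(BJ)/def2-SVP in the gas phase came out 5.6 kcal/mol too high.

Where on the path does that top lie? According to the calculation, the transition state comes at 44% of the stretch of the path in which the bonds change. On its position, the blind forecast that the transition state would be central holds: judged by how far the bond changes have come, the transition state is central.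

Which bond moves when? The place to look is the point at which each bond has made its change by the middle measure. For the new bond to carbon, C6-H7 reaches half of its change at 44% of the stretch of the path in which the bonds change. For the carbon-carbon bond, C9-C1 reaches half of its change at 43% of that stretch. On the sequence, the blind forecast that C6-H7 would change before C9-C1 along the path stays open: the calculation does not settle it.

What remains to check is the product end, where the two fragments and the hydrogen on C6 are the things to look at, and there the calculation gives that at 98% of the stretch of the path in which the bonds change the electronic energy at B3LYP-D3(BJ)/def2-SVP in the gas phase is 22.1 kcal/mol above the minimum at the reactant end of the path, with C6-H7 at 1.10 Å (bond order 0.84), O7-H7 at 1.87 Å (0.05), C9-C1 at 2.71 Å (0.06).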